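Labelled atoms first, and the drawing goes on top: `CC(N)[N+:8](C)([O-:4])[C:9](C)(C)C>>CC(N)[N:8](C)[O:4][C:9](C)(C)C` is the first reaction. N8 is the central nitrogen of the reactant, with a formal plus charge and four neighbours: O4, C9, a methyl group, and a carbon that bears an amino group, a methyl group and one hydrogen. O4 is the oxygen on that nitrogen; it has no other neighbour and carries a formal minus charge. C9 is the central carbon of a tert-butyl group: three methyl groups, and N8 as its fourth neighbour. So the reactant is an amine oxide, with the tert-butyl group as one of the three carbon groups on nitrogen.

Next comes `CC1(C)C[C:11](C)(C)[C:6]1(N)[OH:3]>>CC(C)(C[CH:11](C)C)[C:6](N)=[O:3]`, the second reaction. C6 is a ring carbon with four single bonds: to O3, to the nitrogen of an amino group, to C11, and to a ring carbon with two methyl groups on it. O3 is the oxygen of a hydroxyl group on C6, and H3 is the hydrogen of that hydroxyl. C11 is the other ring neighbour of C6; it bears two methyl groups and is also bonded to the ring's methylene carbon. Walking round from C6 the ring goes C11, the methylene, the dimethyl carbon and back to C6, which makes four ring atoms, all of them carbon. So the reactant is a four-membered carbon ring with four methyl groups, and C6 holds a hydroxyl and an amino group on one atom.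

Back to the first reaction and what changes there. C9-O4 forms and C9-N8 breaks, and those two make up the whole list. C9 keeps its three methyl groups; its fourth neighbour is N8 at the start and O4 at the end. The bond between nitrogen and oxygen stays in place, so the drawing reads as a tert-butyl group going from nitrogen to the oxygen next to it. At the end N8 has three neighbours and no formal charge, and O4 has two neighbours, N8 and C9, and no formal charge. The plus and the minus of the reactant are both gone. The product is a neutral open chain with nitrogen and oxygen side by side and the tert-butyl group on the oxygen. The amino group and the carbon that bears it stay as drawn, and so does the methyl group on N8.

The second reaction's list has four entries. C11-H3 forms, O3-H3 breaks, C11-C6 breaks, and C6-O3 rises to a double bond. So H3 leaves O3 and ends on C11. Both of these atoms are neighbours of C6 in the reactant. H3, O3, C6 and C11 are the reacting atoms, and at the transition state they form a ring of four atoms. C11-C6 is a bond of the ring, so the product has no ring at all. Read from the carbonyl end, the chain runs C6, the dimethyl carbon, the methylene, then C11, which bears two methyl groups and the former H3. C6 ends with three neighbours: O3, the amino nitrogen and the dimethyl carbon. O3 ends bound to C6 alone, with no hydrogen left on it. That makes the product a primary amide, with the amino group on a carbonyl carbon. C11 keeps its methyl groups and its methylene, and its fourth neighbour is C6 at the start and H3 at the end. Neither side of the drawing carries a formal charge.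

Now the two side by side, labels left out. Both reactants have ten heavy atoms, both keep an amino group on its carbon, and both have an oxygen among the reacting atoms. Each has a carbon with methyl groups on it that trades one neighbour: in the first reaction the tert-butyl carbon trades nitrogen for oxygen, in the second the ring carbon trades carbon for hydrogen. From there they part. The first reactant is an open chain with two formal charges, two nitrogens and an oxygen bound to nitrogen. The second reactant is a neutral ring with one nitrogen and an oxygen bound to carbon. The first product has a carbon-oxygen single bond; the second has a carbon-oxygen double bond. In the first reaction a pair of charges disappears and the chain stays a chain; in the second a ring opens and the charges stay at zero. Looking at which atoms sit at the changing bonds, one or more of the bonds that form or break in the second reaction end at a hydrogen atom, in the first reaction none does; both start from one molecule and end as one; the two are paired because their electronic barriers lie within 5.0 kcal/mol, their heavy atoms within three, they share no molecule and are not of one class.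

The level is ωB97M-V/def2-TZVP on geometries from B3LYP-D3(BJ)/def2-SVP in the gas phase throughout; each barrier is counted from the minimum at the reactant end of the path. Zero-point and thermal terms come from a frequency calculation at B3LYP-D3(BJ)/def2-SVP, at 298.15 K. From electronic energy to free energy, the first reaction's barrier in kcal/mol reads 53.1 (electronic energy), 50.5 (zero-point energy added), 50.8 (enthalpy), 49.7 (free energy, harmonic, 1 atm), 50.0 (free energy, low modes after Grimme, 1 M). The barrier of the second reaction, kind by kind, in kcal/mol: 57.4 (electronic energy), 53.3 (with zero-point energy), 53.3 (enthalpy), 53.2 (free energy, harmonic, 1 atm), 53.0 (free energy, low modes after Grimme, 1 M). Moving the standard state from 1 atm to 1 M leaves both free-energy barriers as they are: in each reaction one species goes in and one saddle point comes out. What is left of the last step once the standard state is set aside, +0.3 in the first reaction and -0.2 kcal/mol in the second, is the low modes' treatment after Grimme.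

The second reaction's barrier is the higher in both: by 4.3 kcal/mol in electronic energy and by 3.0 kcal/mol in free energy (low modes after Grimme, 1 M), a gap narrower by 1.3 kcal/mol. Zero-point energy gives +1.5, the step to enthalpy +0.3, the step to free energy -1.0 and the last step +0.5 kcal/mol to the first reaction's barrier less the second's: in sum +1.3 kcal/mol, from -4.3 kcal/mol in electronic energy to -3.0 kcal/mol in free energy (low modes after Grimme, 1 M); a plus raises the first reaction's barrier against the second's. The largest of the four parts is that of zero-point energy; in 74 of every 100 pairs of this kind (a hydrogen at the changing bonds in one reaction alone; both from one molecule to one) drawn as this one is, computed alike, in which one step leads at all, the same step leads; what zero-point energy gives, the step to free energy takes back in part. Adding zero-point energy moves the second reaction's barrier by -4.1 and the first reaction's by -2.6 kcal/mol: the second reaction's step is the lower by 1.5 kcal/mol.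

O3-H3 breaks at the hydroxyl group on C6, the ring carbon of the second reaction that also bears the amino group. The first reaction has eighteen modes above 2,500 cm-1 in the reactant and eighteen at the saddle point; the second has seventeen and sixteen; in both the first count equals the number of bonds to hydrogen atoms; in the second reaction one bond to hydrogen breaks, O3-H3, and one such mode is missing at the saddle point; in the first reaction none breaks and none is missing. Split between the bonds to hydrogen and everything else, the modes above 2,500 cm-1 move the first reaction's barrier by -0.8 and the second's by -6.1 kcal/mol: the second reaction's part is the lower by 5.3 kcal/mol; all other modes together move the first's by -1.8 and the second's by +2.0 kcal/mol. In this pair the hydrogen at the changing bonds is H3, in the second reaction, and as in 79 of 100 pairs of this kind, the reaction with a hydrogen among the atoms whose bonds form or break has the lower zero-point step; this share is counted over all pairs of the kind, and asks only which zero-point step is the lower. The modes above 2,500 cm-1 are the stretches of the bonds to hydrogen; in the second reaction the hydrogen whose bond breaks has no such stretch at the saddle point, and that stretch's zero-point energy comes off the barrier; the modes above 2,500 cm-1 put 5.3 kcal/mol between the two zero-point steps, and all other modes together take back 3.8 kcal/mol of it.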